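`C[C:3](C)=[S+:1][O-:9].COC[C:5](C(=O)OC)=[CH2:6]`

Which bonds form and which are lost when the two molecules of this step join into one? The ring in which the bonds change has five atoms, C3, S1, O9, C5 and C6, and the reaction as drawn is `C[C:3](C)=[S+:1][O-:9].COC[C:5](C(=O)OC)=[CH2:6]>>COC[C@@:5]1(C(=O)OC)[O:9][S:1][C:3](C)(C)[CH2:6]1`. As drawn, from left to right, this step is a 1,3-dipolar cycloaddition of a sulfine (a thiocarbonyl oxide) to an alkene. On the left stands `C[C:3](C)=[S+:1][O-:9]`, with a double bond C3-S1, a formal positive charge on S1 and a formal negative charge on O9. C3 bears two methyl groups. Beside it stands `[CH2:6]=[C:5](COC)C(=O)OC`, with a double bond C6-C5. C6 is a methylene end with two hydrogens, and C5 bears a methoxycarbonyl group and a methoxymethyl group. On the right stands `COC[C@:5]1(C(=O)OC)[CH2:6][C:3](C)(C)[S:1][O:9]1`, one neutral molecule with a saturated ring. Two bonds form: C3-C6 joins the carbon with the methyl groups to the methylene end, and O9-C5 joins the oxygen to the carbon with the ester group. C3-S1 drops to a single bond, and C6-C5 drops to a single bond. The formal charges on S1 and O9 are gone on the product side. C5 carries four different substituents in the product and is a stereocentre, drawn with one definite configuration. The geometries, the harmonic frequencies and the energies all come from one level, B3LYP-D3(BJ)/def2-SVP in the gas phase; both reaction energies are taken between the separate, relaxed molecules of the two sides, the reactant side's energy being taken off the product side's; in this class two molecules become one. For this step the calculation gives a reaction energy of -37.5 kcal/mol in electronic energy and of -33.2 kcal/mol with zero-point energy: its correction is +4.3 kcal/mol. Every vibration keeps some energy even at absolute zero, its zero-point energy; where two molecules join, part of their translation and rotation turns into new vibrations, which add to the product side's zero-point energy. Leaving the class aside and counting all 22,029 computed steps in which two molecules become one, none larger than 28 non-hydrogen atoms, the corrections have their median at +4.5 kcal/mol; +3.4 kcal/mol to +5.6 kcal/mol holds four in five; a step of an unknown class can go by this: add 4.5 kcal/mol to its electronic reaction energy, give or take 1.1 kcal/mol. That count is mostly of cycloadditions, though, and a whole class of any kind can lie outside its margin. The 512 steps counted for this class have their median correction at +4.7 kcal/mol, and four in five of the corrections lie between +4.3 kcal/mol and +5.1 kcal/mol; the step told here stands at the lower end of that range. For a further step of the class: add 4.7 kcal/mol to its electronic reaction energy to obtain the one with zero-point energy; margin 0.4 kcal/mol, as far as that range reaches from the median; the margins told here describe the correction's spread, not the reaction energy's accuracy. For this step the count of molecules alone leads to -33.0 kcal/mol, the calculation to -33.2 kcal/mol: a gap of 0.2 kcal/mol, inside the count's margin of 1.1 kcal/mol. By the class's median, -37.5 kcal/mol plus 4.7 kcal/mol, the estimate for this step is -32.8 kcal/mol: a gap of 0.4 kcal/mol to the computed -33.2 kcal/mol, inside the class's margin of 0.4 kcal/mol; the nearer estimate is the coarser one. A basis as small as def2-SVP describes oxidised sulfur poorly. With the geometries unchanged, a better level, ωB97M-V/def2-TZVP, gives this step an electronic reaction energy of -30.9 kcal/mol.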